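The forecaster thought first of a dipole adding across a triple bond to close a five-membered ring. As drawn, `CC(=O)[C:3]#[N+:1][O-:5].CC(C)(C)[C:9]#[CH:8]>>CC(=O)[c:3]1[n:1][o:5][c:9](C(C)(C)C)[cH:8]1` joins two molecules: partner A is `CC(=O)[C:3]#[N+:1][O-:5]`, which bears N1, C3 and O5, and partner B is `[CH:8]#[C:9]C(C)(C)C`, which bears C8 and C9. C3 carries the acetyl group, C9 carries the tert-butyl group, and C8 is the terminal carbon with one hydrogen. C3-C8 forms and O5-C9 forms, and the product is `CC(=O)c1cc(C(C)(C)C)on1`.

Now the reasoning behind the guesses, kept short for my own later reading. The forecaster reasoned that the pairing of the terminal alkyne carbon with the carbon end of the dipole would be the main orbital interaction. It therefore expected the carbon-carbon contact to be the tighter of the two at the saddle point. The forecaster argued that the oxygen-carbon contact should be the longer one, since it thought oxygen-carbon bonding would be weak at that stage and that the tert-butyl group on C9 would get in the way of the oxygen end. For the barrier, the forecaster assumed that bending the linear dipole and the alkyne would be the main cost. It thought the acetyl group would help by closing the frontier-orbital gap, and that the tert-butyl group would add a penalty. The forecaster concluded that the energy released on making the ring should put the transition state early.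

On to the computed geometry. At the saddle point the reacting atoms form a ring of five atoms, and the optimised structure has C3-C8 at 2.11 Å at the transition state. On this carbon-carbon distance, the forecast of 2.15 Å for C3-C8 came out 0.04 Å too long, which counts as a hit. The other contact is the one at the oxygen end, where the same structure has O5-C9 at 2.92 Å. The forecast of 2.45 Å for O5-C9 came out 0.47 Å too short. For reference, the path ends with C3-C8 at 1.43 Å at the product end of the path and O5-C9 at 1.36 Å.

Note on conventions before any bonding numbers: bond orders are Wiberg bond orders in the IAO basis and charges are IAO charges, at B3LYP-D3(BJ)/def2-SVP. Asking how far the new bonds have come, C3-C8 has covered 23% of the way to its product bond order at the transition state, and O5-C9 has covered 10% of the way to its product bond order. Averaged, the two forming bonds have made 16% of their change in bond order on average. As to where the saddle point lies along the path, the blind forecast that the transition state would be early holds: the transition state is early.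

Next the cost of bending each piece and what comes back. A second note on conventions: energies are given in electronic energy with zero-point energy at ωB97M-V/def2-TZVP//B3LYP-D3(BJ)/def2-SVP in the gas phase, unless something else is named, and a barrier is counted from the complex of the two partners. Reaching the saddle-point shape takes 14.0 kcal/mol of electronic energy to distort partner A into its transition-state shape at B3LYP-D3(BJ)/def2-SVP in the gas phase. The alkyne side needs 3.4 kcal/mol of electronic energy to distort partner B into its transition-state shape at B3LYP-D3(BJ)/def2-SVP in the gas phase. Set against these stands an electronic interaction energy of -14.0 kcal/mol between the two distorted partners at the transition state at B3LYP-D3(BJ)/def2-SVP in the gas phase. Counted from the free molecules, the calculation finds a barrier in electronic energy above the separated molecules at B3LYP-D3(BJ)/def2-SVP in the gas phase that comes to 3.3 kcal/mol. Across the whole path there is a reaction energy of -81.9 kcal/mol in electronic energy with zero-point energy between the minima at the two ends of the path at ωB97M-V/def2-TZVP//B3LYP-D3(BJ)/def2-SVP in the gas phase. The number to remember for the climb is a barrier in electronic energy with zero-point energy above the complex of the two partners at ωB97M-V/def2-TZVP//B3LYP-D3(BJ)/def2-SVP in the gas phase that comes to 13.9 kcal/mol. Regarding that height, the blind forecast of 11.0 kcal/mol for the barrier in electronic energy with zero-point energy above the complex of the two partners at ωB97M-V/def2-TZVP//B3LYP-D3(BJ)/def2-SVP in the gas phase came out 2.9 kcal/mol too low.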